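The case under discussion is a pair of ring closures that differ in one group, and the drawn structures already say a good deal. The bromo member runs as `Br[C:1]([CH:4]=[CH2:7])=[CH2:6].C1COC([CH:2]=[O:8])O1>>Br[C:1]1=[CH:4][CH2:7][C@@H:2](C2OCCO2)[O:8][CH2:6]1`. In the methylsulfonyl member the diene is `C=CC(=C)S(C)(=O)=O`, while the aldehyde `[O:8]=[CH:2]C1OCCO1` is the same partner in both. That aldehyde carries, on its carbonyl carbon C2, a five-membered ring with two oxygens, and this ring plays no drawn part in the bond changes.

The varied group stands on C1. Two bonds form in the step: C7-C2 and C6-O8. C1 itself gains no new neighbour, yet it is joined directly to C6, so the group sits next to an atom that gains a bond. C7, the other end of the diene, is reached from C1 through C4. The product ring holds six atoms, namely C1, C4, C7, C2, O8 and C6. Within it, C4-C1 rises to a double bond, while C7-C4 and C1-C6 each drop to a single bond. C2-O8 drops to a single bond as well.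

Two questions stand open at this point. What does exchanging the group on C1 do to the barrier, and does the exchange alter the way the new bonds develop?

What follows is electronic energy at ωB97M-V/def2-TZVP on geometries from B3LYP-D3(BJ)/def2-SVP in the gas phase, with each barrier counted from the separated molecules, wherever nothing else is named. On the barrier itself, going from the bromo member to the methylsulfonyl member lowers the barrier in electronic energy above the separated molecules at ωB97M-V/def2-TZVP//B3LYP-D3(BJ)/def2-SVP in the gas phase by 4.2 kcal/mol, from 20.1 kcal/mol to 15.9 kcal/mol.

Now the transition states, which are endo in each member, with the reacting atoms in a ring of six atoms. The bond orders are of Wiberg's kind, in the IAO basis, at B3LYP-D3(BJ)/def2-SVP. The bond beside the exchanged group is C6-O8, and the question there is how far it has come in each member. The same question then goes to C7-C2, at the remote end of the diene. And how evenly do the two bonds develop? In the calculation, the two members are about the same in the mean share of their change in bond order that the two forming bonds have made, the share of its change in bond order that C7-C2 has made, the share of its change in bond order that C6-O8 has made and the synchronicity, all at the transition state. As for the position on the path, the transition state is central in both members.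

Where does the step end? The products are `BrC1=CC[C@@H](C2OCCO2)OC1` and `CS(=O)(=O)C1=CC[C@H](C2OCCO2)OC1`. For this pair of products, the reaction energy in electronic energy between the separate, relaxed molecules of the two sides at ωB97M-V/def2-TZVP//B3LYP-D3(BJ)/def2-SVP in the gas phase for the methylsulfonyl member, -34.9 kcal/mol, is lower than that for the bromo member, -33.4 kcal/mol.

How do the two barriers look at the level that supplied the geometries? The barrier in electronic energy above the separated molecules at B3LYP-D3(BJ)/def2-SVP in the gas phase for the methylsulfonyl member, 8.8 kcal/mol, is lower than that for the bromo member, 13.4 kcal/mol.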